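`COC(=O)Oc1cc[c:7](-[c:9]2[n:6][o:5][c:3](=O)[o:8]2)cc1`

Student: How high is the barrier for this step, and from where is it counted?

Tutor: Let us begin with the drawing and leave the numbers aside for a moment. C9 sits in a five-membered ring with N6, O5, C3 and O8, and it carries an aryl ring through the C7-C9 bond. Its neighbours in the ring are N6 and O8. N6 is tied to O5, and both O5 and O8 are bonded to C3, which also bears a carbonyl oxygen. Across the aryl ring from C7, in the para position, stands a methyl carbonate group.

Here is the step as drawn: `COC(=O)Oc1cc[c:7](-[c:9]2[n:6][o:5][c:3](=O)[o:8]2)cc1>>COC(=O)Oc1cc[c:7]([N:6]=[C:9]=[O:8])cc1.O=[C:3]=[O:5]`

As drawn, from left to right, this step is a loss of carbon dioxide from a dioxazolone to an isocyanate (the Lossen type).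

Reading the two sides against each other, C7-N6 forms while C7-C9, N6-O5 and C3-O8 break. O5-C3 and C9-O8 each rise to a double bond. So the aryl ring ends up on N6, and C3 leaves with O5 and its carbonyl oxygen as carbon dioxide.

What could one say from the structures alone? The forecaster pictured the aryl group sliding from carbon onto nitrogen as carbon dioxide departed. It reasoned that electron density on the migrating carbon should help that migration. It judged that the para carbonate group should assist only slightly. The forecaster expected the atoms bound for carbon dioxide to leave with little reorganization. From these points it reasoned its way to a figure for the barrier. The forecaster expected a strongly negative reaction energy because double bonds would replace single bonds including a weak nitrogen-oxygen bond. It reasoned that the entropy of fragmentation would stay outside an electronic energy.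

Now for the calculation. Energies are given in electronic energy at ωB97M-V/def2-TZVP//B3LYP-D3(BJ)/def2-SVP in the gas phase, unless something else is named, and a barrier is counted from the reactant at its lowest located minimum. On that footing, the calculation gives a barrier in electronic energy above the reactant at its lowest located minimum at ωB97M-V/def2-TZVP//B3LYP-D3(BJ)/def2-SVP in the gas phase that comes to 45.4 kcal/mol. The blind forecast of 32.0 kcal/mol for the barrier in electronic energy above the reactant at its lowest located minimum at ωB97M-V/def2-TZVP//B3LYP-D3(BJ)/def2-SVP in the gas phase was 13.4 kcal/mol too low.

You asked about the starting point. A second one is the minimum where the path itself begins. Measured from it, the same saddle point carries a barrier in electronic energy above the minimum at the reactant end of the path at ωB97M-V/def2-TZVP//B3LYP-D3(BJ)/def2-SVP in the gas phase that comes to 45.5 kcal/mol.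

Next, keep the geometries and change the method. The barrier in electronic energy above the reactant at its lowest located minimum in the gas phase, always with the saddle point and the minima on both sides as optimised at B3LYP-D3(BJ)/def2-SVP, comes to 42.0 kcal/mol at B3LYP-D3(BJ)/def2-SVP, 37.9 kcal/mol at B3LYP-D3(BJ)/def2-TZVP, 49.4 kcal/mol at PBE0-D3(BJ)/def2-SVP, 43.5 kcal/mol at ωB97X-D/6-311+G(d,p) and 45.4 kcal/mol at ωB97M-V/def2-TZVP. Now compare each with the geometry's own level. Take the change of basis set first: going from B3LYP-D3(BJ)/def2-SVP to B3LYP-D3(BJ)/def2-TZVP//B3LYP-D3(BJ)/def2-SVP, in electronic energy in the gas phase, lowers the barrier, counted from the reactant at its lowest located minimum, by 4.1 kcal/mol. A change of functional is the next case: going from B3LYP-D3(BJ)/def2-SVP to PBE0-D3(BJ)/def2-SVP//B3LYP-D3(BJ)/def2-SVP, in electronic energy in the gas phase, raises the barrier, counted from the reactant at its lowest located minimum, by 7.4 kcal/mol. Then comes a third swap: going from B3LYP-D3(BJ)/def2-SVP to ωB97X-D/6-311+G(d,p)//B3LYP-D3(BJ)/def2-SVP, in electronic energy in the gas phase, raises the barrier, counted from the reactant at its lowest located minimum, by 1.4 kcal/mol.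

The continuum media come at the end of this survey, each with two models. Going from the gas phase to a conductor-like polarizable continuum model of acetonitrile at B3LYP-D3(BJ)/def2-SVP, in electronic energy, moves the barrier, counted from the reactant at its lowest located minimum, by 0.4 kcal/mol, which counts as about the same, and going from the gas phase to the SMD (solvation model based on density) continuum model of acetonitrile at B3LYP-D3(BJ)/def2-SVP, in electronic energy, moves the barrier, counted from the reactant at its lowest located minimum, by 0.5 kcal/mol, which counts as about the same. Going from the gas phase to a conductor-like polarizable continuum model of toluene at B3LYP-D3(BJ)/def2-SVP, in electronic energy, moves the barrier, counted from the reactant at its lowest located minimum, by 0.2 kcal/mol, which counts as about the same, and going from the gas phase to the SMD (solvation model based on density) continuum model of toluene at B3LYP-D3(BJ)/def2-SVP, in electronic energy, moves the barrier, counted from the reactant at its lowest located minimum, by 0.2 kcal/mol, which counts as about the same.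

Where does the step lead? The path closes on a -40.3 kcal/mol reaction energy in electronic energy between the minima at the two ends of the path at ωB97M-V/def2-TZVP//B3LYP-D3(BJ)/def2-SVP in the gas phase. The path also shows a -45.3 kcal/mol reaction energy in electronic energy between the minima at the two ends of the path at B3LYP-D3(BJ)/def2-SVP in the gas phase. The step has a -37.3 kcal/mol reaction energy in electronic energy between the separate, relaxed molecules of the two sides at ωB97M-V/def2-TZVP//B3LYP-D3(BJ)/def2-SVP in the gas phase. The blind forecast of -35.0 kcal/mol for the reaction energy in electronic energy between the separate, relaxed molecules of the two sides at ωB97M-V/def2-TZVP//B3LYP-D3(BJ)/def2-SVP in the gas phase was 2.3 kcal/mol too high.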